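Let's begin with the ring: at the saddle point of `C[N-:3]/[NH+:4]=[N:5]\O.[CH4:1]>>C[N:3]([NH:4][NH:5]O)[CH3:1]`, the reacting atoms C1, N3, N4, N5 and H1 form a ring of five. Now read the two sides of that scheme with me. On the left you have two partners: methane and a chain of three nitrogens, N3, N4 and N5, with a methyl group on N3 and a hydroxyl group on N5. N3 bears a formal negative charge and N4 a formal positive one. What has to happen? Two bonds form, C1-N3 and N5-H1, and C1-H1 breaks. N4-N5 drops to a single bond, and the product on the right carries no formal charges. Methane is split across the chain: C1 ends up on N3 and the former H1 on N5.

Where do the structures come from? The saddle point and the minima on both sides were optimised at B3LYP-D3(BJ)/def2-SVP in the gas phase, and each other level you meet today is a single point on those geometries. So two questions stay open. What does going to another level do to the barrier, and how high is the barrier at each level?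

Unless something else is named, an energy here is an electronic energy at B3LYP-D3(BJ)/def2-SVP in the gas phase, and a barrier is counted from the separated molecules. Take the change that keeps the basis set: in electronic energy in the gas phase, the change from B3LYP-D3(BJ)/def2-SVP to B3LYP/def2-SVP//B3LYP-D3(BJ)/def2-SVP raises the barrier, counted from the separated molecules, by 4.4 kcal/mol. Now take the remaining level, whose name differs in both its parts: in electronic energy in the gas phase, the change from B3LYP-D3(BJ)/def2-SVP to M06-2X/def2-TZVP//B3LYP-D3(BJ)/def2-SVP raises the barrier, counted from the separated molecules, by 3.0 kcal/mol.

And the barriers themselves? Start where the structures were optimised: the calculation gives a barrier in electronic energy above the separated molecules at B3LYP-D3(BJ)/def2-SVP in the gas phase that comes to 62.9 kcal/mol. Next in the same order, the saddle point carries a barrier in electronic energy above the separated molecules at B3LYP/def2-SVP//B3LYP-D3(BJ)/def2-SVP in the gas phase that comes to 67.3 kcal/mol. Finally, you have a barrier in electronic energy above the separated molecules at M06-2X/def2-TZVP//B3LYP-D3(BJ)/def2-SVP in the gas phase that comes to 65.9 kcal/mol.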